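Question: by which four paths can `C=CC(=C)C1CC1` and `C=C(F)C=O` combine, how high is each barrier, and what sets their transition states apart?

The diene `C1CC1[C:9]([CH:2]=[CH2:1])=[CH2:8]` carries its cyclopropyl group on C9, an inner carbon, and C9 is bonded to the methylene end C8. The other end of the diene, C1, is a methylene end bonded to C2. The dienophile `O=C[C:7](F)=[CH2:6]` carries a fluorine atom and a formyl group on C7, and its other alkene carbon, C6, is a bare methylene end.

Two bonds form on every path, and the ends of the diene can meet the dienophile in two ways. In the meta mode, C1-C6 and C8-C7 form: `C1CC1[C:9]([CH:2]=[CH2:1])=[CH2:8].O=C[C:7](F)=[CH2:6]>>O=C[C@:7]1(F)[CH2:8][C:9](C2CC2)=[CH:2][CH2:1][CH2:6]1`. In the para mode, C1-C7 and C8-C6 form: `C1CC1[C:9]([CH:2]=[CH2:1])=[CH2:8].O=C[C:7](F)=[CH2:6]>>O=C[C@@:7]1(F)[CH2:1][CH:2]=[C:9](C2CC2)[CH2:8][CH2:6]1`. Each mode comes in an endo and an exo form with the same new bonds: in endo the formyl group points towards the diene's two inner carbons, and in exo it points away from them. That makes four named paths: exo meta, endo meta, endo para and exo para. As drawn, C2-C9 rises to a double bond on all of them, while C1-C2, C9-C8 and C6-C7 each drop to a single bond. The reacting atoms form a ring of six atoms at each transition state.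

The forecaster reasoned that the cyclopropyl group on C9 would act as a donor and would make C8 the most electron-rich site. It reasoned that the formyl group on C7 would leave C6 as the most electron-poor terminus. The forecaster judged that the pairing of C8 with C6 would be the strongest, and that the para paths would therefore have lower barriers than the meta paths. The forecaster expected that endo would have the lower barrier in both modes, and that this margin would be smaller than the gap between para and meta.

Unless something else is named, an energy here is an electronic energy at ωB97M-V/def2-TZVP on geometries from B3LYP-D3(BJ)/def2-SVP in the gas phase and a barrier is counted from the separated molecules. As for the four barriers, the blind forecast that the barriers would rise in the order the endo para path, the exo para path, the endo meta path and the exo meta path holds as far as the calculation tells them apart: in rising order of the barrier in electronic energy above the separated molecules at ωB97M-V/def2-TZVP//B3LYP-D3(BJ)/def2-SVP in the gas phase: the endo para path, 14.9 kcal/mol; the exo para path, 16.2 kcal/mol, and the endo meta path, 16.3 kcal/mol, and the exo meta path, 17.0 kcal/mol, about the same.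

Within the para pair, the endo para path is favoured over the exo para path, of the paths computed, and the barrier in electronic energy above the separated molecules at ωB97M-V/def2-TZVP//B3LYP-D3(BJ)/def2-SVP in the gas phase of the exo para path lies 1.3 kcal/mol above that of the endo para path. Turning to the meta pair, the barrier in electronic energy above the separated molecules at ωB97M-V/def2-TZVP//B3LYP-D3(BJ)/def2-SVP in the gas phase of the endo meta path lies 1.4 kcal/mol above that of the endo para path. The barrier in electronic energy above the separated molecules at ωB97M-V/def2-TZVP//B3LYP-D3(BJ)/def2-SVP in the gas phase of the exo meta path lies 2.1 kcal/mol above that of the endo para path.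

The next question is how the two new bonds compare at each transition state. The charges are IAO charges and the bond orders are of Wiberg's kind, in the IAO basis, at B3LYP-D3(BJ)/def2-SVP. The para paths join C8 to C6 and C1 to C7. The optimised geometry has C1-C7 at 2.65 Å and C8-C6 at 2.04 Å at the transition state of the endo para path, and at the transition state of the endo para path, C8-C6 is further along than C1-C7. Its exo counterpart comes to C1-C7 at 2.62 Å and C8-C6 at 2.04 Å at the transition state of the exo para path, and at the transition state of the exo para path, C1-C7 is less advanced than C8-C6.

The meta paths join C1 to C6 and C8 to C7. Here the calculation places C1-C6 at 2.09 Å and C8-C7 at 2.52 Å at the transition state of the exo meta path, and C1-C6 is further along than C8-C7 at the transition state of the exo meta path. The endo form has C1-C6 at 2.05 Å and C8-C7 at 2.54 Å at the transition state of the endo meta path, and at the transition state of the endo meta path, C8-C7 is less advanced than C1-C6.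

How far along the path do these structures stand? The transition state is early in all four paths.

What do the charges on the reacting carbons show? At the diene end C8, in rising order of the charge on C8 at the transition state: the endo meta path, -0.28 e, and the exo meta path, -0.28 e, about the same; the endo para path, -0.25 e, and the exo para path, -0.25 e, about the same. The two dienophile carbons carry -0.27 e on C6 at the transition state of the endo para path and 0.21 e on C7. The same two carbons carry -0.29 e on C6 at the transition state of the exo meta path and 0.23 e on C7.

Beyond the transition states lie the two products, `O=C[C@@]1(F)CCC=C(C2CC2)C1` and `O=C[C@@]1(F)CC=C(C2CC2)CC1`. For the four paths, in rising order of the reaction energy in electronic energy between the separate, relaxed molecules of the two sides at ωB97M-V/def2-TZVP//B3LYP-D3(BJ)/def2-SVP in the gas phase: the endo meta path, -50.5 kcal/mol, and the exo meta path, -50.5 kcal/mol, about the same; the endo para path, -49.2 kcal/mol, and the exo para path, -49.2 kcal/mol, about the same.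

For the para pair, the calculation also has a barrier on the endo para path of 5.4 kcal/mol in electronic energy above the separated molecules at B3LYP-D3(BJ)/def2-SVP in the gas phase and a barrier on the exo para path of 7.5 kcal/mol in electronic energy above the separated molecules at B3LYP-D3(BJ)/def2-SVP in the gas phase. For the meta pair, it has a barrier on the endo meta path of 7.8 kcal/mol in electronic energy above the separated molecules at B3LYP-D3(BJ)/def2-SVP in the gas phase and a barrier on the exo meta path of 9.1 kcal/mol in electronic energy above the separated molecules at B3LYP-D3(BJ)/def2-SVP in the gas phase.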